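In `C/[CH:8]=[CH:9]/[CH:1]=[CH2:7].O=[N+]([O-])/[CH:2]=[CH:5]/C(F)(F)F>>C[C@H:8]1[CH:9]=[CH:1][CH2:7][C@H:2]([N+](=O)[O-])[C@H:5]1C(F)(F)F`, the methyl group sits on C8, one end of the carbon chain C8, C9, C1 and C7, while C7 at the other end is a bare methylene carbon. In the second molecule, the nitro group stands on C2 and the trifluoromethyl group on C5, the two carbons of its double bond. Two bonds form, C7-C2 and C8-C5. C1-C9 rises to a double bond. C7-C1 drops to a single bond, C9-C8 drops to a single bond and C2-C5 drops to a single bond. The product holds a six-membered carbon ring. As drawn, from left to right, this step is a Diels-Alder reaction.

The saddle point and the minima on both sides were optimised at B3LYP-D3(BJ)/def2-SVP, and every other level named here is a single point on those geometries. At the saddle point the reacting atoms form a ring of six atoms, and its shape is exo, with the nitro group as the reference group. How high is the barrier for this saddle point, level by level? How far does each value lie from the one at the level of the geometry?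

Energies are given in electronic energy at B3LYP-D3(BJ)/def2-SVP in the gas phase and a barrier is counted from the separated molecules, unless something else is named. The optimised structures give a 4.4 kcal/mol barrier in electronic energy above the separated molecules at B3LYP-D3(BJ)/def2-SVP in the gas phase. A change of basis set alone yields a 4.2 kcal/mol barrier in electronic energy above the separated molecules at B3LYP-D3(BJ)/6-31G(d)//B3LYP-D3(BJ)/def2-SVP in the gas phase. The next single point, with a different functional and basis set, yields a 6.0 kcal/mol barrier in electronic energy above the separated molecules at M06-2X/6-31G(d)//B3LYP-D3(BJ)/def2-SVP in the gas phase. The other basis set of that pair brings a 7.5 kcal/mol barrier in electronic energy above the separated molecules at M06-2X/6-311+G(d,p)//B3LYP-D3(BJ)/def2-SVP in the gas phase. The last single point returns a 14.0 kcal/mol barrier in electronic energy above the separated molecules at ωB97X-D/def2-TZVP//B3LYP-D3(BJ)/def2-SVP in the gas phase.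

Now the reaction energies, in the same order of levels. The optimised minima give a reaction energy that comes to -51.4 kcal/mol in electronic energy between the separate, relaxed molecules of the two sides at B3LYP-D3(BJ)/def2-SVP in the gas phase. The first single point yields a reaction energy that comes to -50.2 kcal/mol in electronic energy between the separate, relaxed molecules of the two sides at B3LYP-D3(BJ)/6-31G(d)//B3LYP-D3(BJ)/def2-SVP in the gas phase. Next comes a reaction energy that comes to -57.9 kcal/mol in electronic energy between the separate, relaxed molecules of the two sides at M06-2X/6-31G(d)//B3LYP-D3(BJ)/def2-SVP in the gas phase. The other basis set of that pair brings a reaction energy that comes to -54.0 kcal/mol in electronic energy between the separate, relaxed molecules of the two sides at M06-2X/6-311+G(d,p)//B3LYP-D3(BJ)/def2-SVP in the gas phase. The last single point returns a reaction energy that comes to -48.9 kcal/mol in electronic energy between the separate, relaxed molecules of the two sides at ωB97X-D/def2-TZVP//B3LYP-D3(BJ)/def2-SVP in the gas phase.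

What shift does each single point carry for the barrier? The change of basis set comes first: with B3LYP-D3(BJ)/def2-SVP as the reference, B3LYP-D3(BJ)/6-31G(d)//B3LYP-D3(BJ)/def2-SVP moves the barrier, counted from the separated molecules, by no more than 0.2 kcal/mol, in electronic energy in the gas phase: the two values count as about the same. Next, with B3LYP-D3(BJ)/def2-SVP as the reference, M06-2X/6-31G(d)//B3LYP-D3(BJ)/def2-SVP gives a barrier, counted from the separated molecules, that is 1.6 kcal/mol higher, in electronic energy in the gas phase. For the other basis set of that pair, with B3LYP-D3(BJ)/def2-SVP as the reference, M06-2X/6-311+G(d,p)//B3LYP-D3(BJ)/def2-SVP gives a barrier, counted from the separated molecules, that is 3.1 kcal/mol higher, in electronic energy in the gas phase. Finally, with B3LYP-D3(BJ)/def2-SVP as the reference, ωB97X-D/def2-TZVP//B3LYP-D3(BJ)/def2-SVP gives a barrier, counted from the separated molecules, that is 9.6 kcal/mol higher, in electronic energy in the gas phase.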